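Bonds to account for in `C[CH2:6][OH:7].Fc1ccccc1[N:8]=[CH2:9]>>C[CH:6]=[O:7].Fc1ccccc1[NH:8][CH3:9]`: H6-C9 and H7-N8 form, H6-C6 and O7-H7 break. So two bonds to hydrogen are made and two are lost. Walking through the drawing: H6 starts on C6 and ends on C9, and H7 starts on O7 and ends on N8. Both hydrogens leave the alcohol, one from carbon and one from oxygen, and both land on the imine, one on carbon and one on nitrogen. C6-O7 rises to a double bond, and C9-N8 drops to a single bond. C9 begins as the methylene end of the imine and finishes as a methyl group on N8, which also carries the former H7 in the product. The fluorinated ring on N8 is drawn alike on both sides, with fluorine on the ring carbon next to the one bearing N8. The methyl group on C6 stays as drawn too.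

The step drawn here, read from left to right, is an uncatalysed transfer of two hydrogens from an alcohol to an imine.

The saddle point and the minima on both sides were optimised at B3LYP-D3(BJ)/def2-SVP in the gas phase, and every other level in these notes is a single point on those structures.

Open questions for later me: how high is the saddle point above the separated molecules at the level of the geometry? What does the reaction energy come to there? And how far does each number differ at the three other levels?

Note to self on the convention: energies are given in electronic energy at B3LYP-D3(BJ)/def2-SVP in the gas phase and a barrier is counted from the separated molecules, unless something else is named.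

For the step as drawn, the calculation gives a barrier of 15.6 kcal/mol in electronic energy above the separated molecules at B3LYP-D3(BJ)/def2-SVP in the gas phase. Between the two sides it finds a -16.4 kcal/mol reaction energy in electronic energy between the separate, relaxed molecules of the two sides at B3LYP-D3(BJ)/def2-SVP in the gas phase.

Now the single points, one name after another, beginning with B3LYP/6-31G(d). The saddle point here has a barrier of 23.6 kcal/mol in electronic energy above the separated molecules at B3LYP/6-31G(d)//B3LYP-D3(BJ)/def2-SVP in the gas phase. The two sides of the step come out with a -15.2 kcal/mol reaction energy in electronic energy between the separate, relaxed molecules of the two sides at B3LYP/6-31G(d)//B3LYP-D3(BJ)/def2-SVP in the gas phase. Going from B3LYP-D3(BJ)/def2-SVP to B3LYP/6-31G(d)//B3LYP-D3(BJ)/def2-SVP, in electronic energy in the gas phase, raises the barrier, counted from the separated molecules, by 8.0 kcal/mol.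

Next name, M06-2X/6-311+G(d,p), on the very same structures. This single point yields a barrier of 26.3 kcal/mol in electronic energy above the separated molecules at M06-2X/6-311+G(d,p)//B3LYP-D3(BJ)/def2-SVP in the gas phase. For the overall step, the computed value is a -13.3 kcal/mol reaction energy in electronic energy between the separate, relaxed molecules of the two sides at M06-2X/6-311+G(d,p)//B3LYP-D3(BJ)/def2-SVP in the gas phase. Going from B3LYP-D3(BJ)/def2-SVP to M06-2X/6-311+G(d,p)//B3LYP-D3(BJ)/def2-SVP, in electronic energy in the gas phase, raises the barrier, counted from the separated molecules, by 10.7 kcal/mol.

Third name to write down: ωB97X-D/def2-TZVP. The saddle point now stands at a barrier of 24.7 kcal/mol in electronic energy above the separated molecules at ωB97X-D/def2-TZVP//B3LYP-D3(BJ)/def2-SVP in the gas phase. Alcohol and imine going over to the products come with a -15.9 kcal/mol reaction energy in electronic energy between the separate, relaxed molecules of the two sides at ωB97X-D/def2-TZVP//B3LYP-D3(BJ)/def2-SVP in the gas phase. Going from B3LYP-D3(BJ)/def2-SVP to ωB97X-D/def2-TZVP//B3LYP-D3(BJ)/def2-SVP, in electronic energy in the gas phase, raises the barrier, counted from the separated molecules, by 9.1 kcal/mol.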